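`C[C:1]#[N+:8][S-:4].C[C:3](c1cccnc1)=[CH2:6]>>C[C:1]1=[N:8][S:4][CH2:6][C@@:3]1(C)c1cccnc1`

`N#CC[C:1]#[N+:8][S-:4].C[C:3](c1cccnc1)=[CH2:6]>>C[C@:3]1(c2cccnc2)[C:1](CC#N)=[N:8][S:4][CH2:6]1`

Taken from left to right as drawn, the one reaction is a 1,3-dipolar cycloaddition of a nitrile sulfide to an alkene and so is the other.

Common to the methyl member and the cyanomethyl member is the alkene on the left-hand side, in which C3 bears a methyl group and a pyridine ring and is doubly bonded to the methylene end, C6. Beside it stands the nitrile sulfide of each member, a chain of three atoms: C1 is triply bonded to N8, N8 bears a formal positive charge, and S4, attached to N8, bears a formal negative charge.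

The right-hand side of each reaction is a single molecule with a five-membered ring and no formal charges. Its ring atoms, in order, are C1, N8, S4, C6 and C3. The right-hand side has two bonds that the left-hand side does not have: C1-C3 is a new bond, and S4-C6 is a new bond. Neither reaction removes a connection between two atoms outright. C3-C6 drops to a single bond, and C1-N8 drops to a double bond.

The one group that is changed stands on C1, an atom whose bonds change: a methyl group in the methyl member, a cyanomethyl group in the cyanomethyl member. It stays on C1 on the right-hand side, where C1 is the ring carbon joined to N8 and C3. In the cyanomethyl member, a methylene carbon links the cyano group to C1.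

At neither level is a structure relaxed again: reactants and products stand as optimised at B3LYP-D3(BJ)/def2-SVP; reaction energies are ranked with their signs, the more negative being the lower, and not ranked at 1.0 kcal/mol or less apart; gas phase and electronic energy are common to the four reaction energies; both reaction energies are defined alike: the difference between the separate, relaxed molecules of the two sides, with the left-hand side subtracted.

Taken at B3LYP-D3(BJ)/def2-SVP, the reaction energy is -39.6 kcal/mol in the methyl member's case and -46.9 kcal/mol in the cyanomethyl member's; the cyanomethyl member's reaction energy is the lower of the two, by 7.3 kcal/mol.

For the reaction energy at B3LYP-D3(BJ)/def2-TZVP the calculation returns -36.7 kcal/mol for the methyl member and -44.0 kcal/mol for the cyanomethyl member; the difference comes to 7.3 kcal/mol, and the lower value belongs to the cyanomethyl member.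

On paper, the cyanomethyl member's reaction forwards and the methyl member's backwards add up to an exchange, whose energy is the cyanomethyl member's reaction energy less the methyl member's.

Between B3LYP-D3(BJ)/def2-SVP and B3LYP-D3(BJ)/def2-TZVP the shifts in reaction energy are +2.9 kcal/mol for the methyl member, +2.9 kcal/mol for the cyanomethyl member: the difference stays at -7.3 kcal/mol, the same to the tenth.

For 1,131 pairs from 621 reactions of the class, the median shift of a reaction energy is 3.6 kcal/mol in size, the median change of a difference 0.5 kcal/mol; eight in ten differences change by 1.1 kcal/mol or less; ranking is possible at B3LYP-D3(BJ)/def2-SVP for 879 pairs: at B3LYP-D3(BJ)/def2-TZVP the ranking comes out the same in 820, opposite in none, too close to call in 59; that count includes this pair.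

In the case of one more pair from this class, estimate the difference at B3LYP-D3(BJ)/def2-TZVP by the one at B3LYP-D3(BJ)/def2-SVP; eight times out of ten the two lie within 1.1 kcal/mol; of the 879 ranked pairs the ranking survives in 820; for a single reaction energy the median shift is 3.6 kcal/mol, two times the difference's 0.5 kcal/mol or more; what is measured is the change of level, not the error of either level.

In this pair the difference is the same to the tenth at both settings, within the rule's 1.1 kcal/mol; and the cyanomethyl member keeps the lower reaction energy from B3LYP-D3(BJ)/def2-SVP to B3LYP-D3(BJ)/def2-TZVP.

How often such an estimate holds was counted on some computed cases of the class; for further cases it may hold less often.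

The reaction energies are better taken from ωB97M-V/def2-TZVP, which on the same geometries gives -47.7 kcal/mol for the methyl member and -55.6 kcal/mol for the cyanomethyl member.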